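Which groups sit on or next to the reacting atoms can be read off the reaction as drawn: `C[C:10](=[O:4])[C:2](c1ccccn1)=[C:7]=[O:6].C1C[C:3](=[O:8])C1>>C[C:10]1=[C:2](c2ccccn2)[C:7](=[O:6])[O:8][C:3]2(CCC2)[O:4]1`.

The step drawn here, read from left to right, is a [4+2] cycloaddition of an alpha-oxoketene with a carbonyl compound to a 1,3-dioxin-4-one.

What does the ketene `C[C:10](=[O:4])[C:2](=[C:7]=[O:6])c1ccccn1` carry? Its centre is C2, which holds three things: a pyridine ring, attached through the ring carbon next to the ring nitrogen; a double bond to C7, the ketene carbon, which in turn has a double bond to O6; and a single bond to C10. C10 is the carbonyl carbon of an acetyl group, with a methyl group and a double bond to O4. The atoms O4, C10, C2 and C7 form an open chain of four.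

What does the ketone `[O:8]=[C:3]1CCC1` carry? This is cyclobutanone. Its carbonyl carbon C3 has a double bond to O8 and is a member of a four-membered ring, with a methylene group on either side. C3 bears no hydrogen.

Which new bonds are needed? Two bonds form. In O4-C3, the acetyl oxygen of the ketene joins the carbonyl carbon of the ketone. In C7-O8, the ketone oxygen joins the ketene carbon.

Which drawn bonds change their order? O4-C10 drops to a single bond, C2-C7 drops to a single bond, and C3-O8 drops to a single bond. C10-C2 rises to a double bond. None of the bonds breaks.

What stays untouched as drawn? The pyridine ring, the methyl group and the four-membered ring keep all their bonds.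

What is new in the product `C[C:10]1=[C:2](c2ccccn2)[C:7](=[O:6])[O:8][C:3]2(CCC2)[O:4]1`? It has a six-membered ring that holds O4 and O8. C3 now bears both of these oxygen atoms and is shared with the four-membered ring. The new ring has its double bond between C10 and C2, which bear the methyl group and the pyridine ring, and C7 now bears O8 beside its O6.

Counted from the separated molecules; in this class two molecules meet at the saddle point; all at B3LYP-D3(BJ)/def2-SVP, geometries and harmonic frequencies too, as ideal gases at 298.15 K and 1 atm each.

From electronic to Gibbs free energy a barrier adds three changes: zero-point energy, thermal enthalpy, and entropy times minus the temperature.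

The barrier goes from 3.5 kcal/mol in electronic energy to 18.5 kcal/mol in free energy: by +15.0 kcal/mol.

The entropy term alone comes to +14.2 kcal/mol: at the saddle point two molecules move as one unit, and free motion has turned into vibration.

66 reactions of the class are counted: their median correction is +15.2 kcal/mol, and four of five run from +14.0 kcal/mol to +16.2 kcal/mol; here it lies inside that range.

A margin of 1.2 kcal/mol around the electronic barrier plus 15.2 kcal/mol took in at least four in five of these reactions: keep it for a further reaction.

Here: 3.5 kcal/mol plus 15.2 kcal/mol makes 18.7 kcal/mol, against 18.5 kcal/mol computed: 0.2 kcal/mol apart, inside the margin.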